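`[Cl:9][C:2][Cl:6].CCOC(=O)[C:4]#[C:3]CC`

How does a carbene carrying two chlorines add to this triple bond, and how high is the climb on the way?

Let us start with the drawing, because a good deal can be read from it before any number appears. C2 is the carbene carbon, and it carries the two chlorines, Cl6 and Cl9. C3 and C4 are joined by the triple bond. C3 carries an ethyl group, and C4 carries the ester group. Written out in full, the step is `[Cl:9][C:2][Cl:6].CCOC(=O)[C:4]#[C:3]CC>>CCOC(=O)[C:4]1=[C:3](CC)[C@:2]1([Cl:9])[Cl:6]`. Two bonds form, C2-C3 and C2-C4, and C3-C4 drops to a double bond. The ring drawn on the right has three atoms. The step drawn here, read from left to right, is an addition of a singlet carbene to an alkyne (a cyclopropene forms).

Before we look at any result, let us follow what the forecaster made of these structures. The forecaster reasoned that this carbene would be strongly electrophilic and would draw density from the triple bond into its empty orbital. The forecaster expected the ethyl group to make C3 the richer end of the triple bond, and it expected the ester group to make C4 the poorer end, but this is mistaken: a conjugated ester makes the far carbon, C3, the poorer end. From that mistaken premise it concluded that the carbene would centre itself over C3 and that C2-C3 would form before C2-C4. The forecaster argued that a triple bond would be a poorer donor than a double bond, but that this carbene should be reactive enough to keep the barrier in check. The forecaster judged that two new carbon-carbon bonds would release a great deal of energy and that the transition state would be early. It expected a single stage along the path, with no intermediate.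

Now we can turn to the calculation. The level is B3LYP-D3(BJ)/def2-SVP in the gas phase, the energies are given in electronic energy and a barrier is counted from the complex of the two partners, unless something else is named. The bond orders are of Wiberg's kind, in the IAO basis and the charges are IAO charges.

Where does the transition state lie? The transition state is reached at 22% of the stretch of the path in which the bonds change.

How high is the climb? The calculation gives a barrier of 5.0 kcal/mol in electronic energy above the complex of the two partners at ωB97M-V/def2-TZVP//B3LYP-D3(BJ)/def2-SVP in the gas phase. Beside it stands a barrier of 2.4 kcal/mol in electronic energy above the complex of the two partners at B3LYP-D3(BJ)/def2-SVP in the gas phase. The blind forecast of 10.0 kcal/mol for the barrier in electronic energy above the complex of the two partners at B3LYP-D3(BJ)/def2-SVP in the gas phase proved 7.6 kcal/mol too high.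

For the atoms themselves, look at C2 and its two partners, C3 and C4: once 25% of the stretch of the path in which the bonds change lies behind, the electronic energy at B3LYP-D3(BJ)/def2-SVP in the gas phase has come to 2.2 kcal/mol above the complex of the two partners; C2-C3 measures 2.18 Å (bond order 0.28), C2-C4 measures 2.56 Å (0.22).

On the place of the transition state among the bond changes, the blind forecast that the transition state would be early holds: at the transition state the two forming bonds stand, on average, at 19% of their change in bond order; under 40% counts as early and over 60% as late, so it is early; the per cent of the stretch measures something else, the place on the way.

Do C2-C3 and C2-C4 change together or one after the other? The blind forecast that C2-C3 would change before C2-C4 along the path has the numbers leaning in its favour: they put C2-C3 ahead, though not by enough on every measure for a firm call.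

As for the shape of the whole path, the forecast that the path would run in one stage holds: along the path the bonds change in one stage.

Then look again at C2-C3 and C2-C4: once 99% of the stretch of the path in which the bonds change lies behind, the electronic energy at B3LYP-D3(BJ)/def2-SVP in the gas phase has come to 49.7 kcal/mol below the complex of the two partners; C2-C3 measures 1.44 Å (bond order 1.02), C2-C4 measures 1.58 Å (0.87).

The point at 99% of that stretch is not the path's end: its energy stands 14.6 kcal/mol above the minimum at the product end of the path. The whole step has a -64.3 kcal/mol reaction energy in electronic energy between the minima at the two ends of the path at B3LYP-D3(BJ)/def2-SVP in the gas phase.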